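How high is the barrier when the trifluoromethyl radical bonds to the methylene carbon of this polycyclic substrate? The reaction as drawn is `C1[C@]23C[C@]4([C@](C=1)(C)[C@H]3[C@@H]1CC([C:6](=[CH2:4])[C@H]1CC[C@]2(C)O)=O)[C@H]1[C@](CC4=O)(C(C)C)C1.F[C:1](F)F>>C1=C[C@]2(C)[C@@]3(C(C[C@@]4([C@H]3C4)C(C)C)=O)C[C@@]13[C@@H]2[C@H]1[C@H](CC[C@]3(C)O)[C:6](C(=O)C1)[CH2:4][C:1](F)(F)F`. The change drawn is an attack of a carbon radical on the unsubstituted end of an alkene that bears a carbonyl group. The radical carbon C1 carries three fluorine atoms. The alkene joins C4, which bears two hydrogens, to C6, which bears none and is bonded directly to the carbon of a carbonyl group. The ring holding that carbonyl group has five members. The substrate also holds a second alkene and a second carbonyl group, and the drawn change touches neither. One bond forms, C4-C1, and C4-C6 becomes a single bond. As drawn, the product carries the unpaired electron on C6. In the reactant the alkene shows C4-C6 at 1.33 Å at the reactant end. How far apart are C4 and C1 at the saddle point, and what has become of C4-C6 there? The transition state has a C4-C1 separation of 2.57 Å in the transition state, beside a C4-C6 separation of 1.34 Å at the saddle point. In the product the new bond shows a C4-C1 distance of 1.52 Å at the product end, beside C4-C6 at 1.49 Å at the product end. How high is the climb, and where does the step finish? For the energies, barriers start from the partners' complex, in gas-phase electronic energy. Both energies and geometries come from OrbMol v2, a neural network potential. The step has a 1.3 kcal/mol barrier. On the product side stands a -44.1 kcal/mol reaction energy, from start to end of the path. The barrier starts from a single conformer and arrangement of the partners, and a lower one may exist. The potential stands in for ωB97M-V in def2-TZVPD.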